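The case under discussion is a single rearrangement of one molecule, `c1coc(-c2ccc[c:7]([N:2]=[N+:8]=[N-:1])[n:6]2)c1>>c1coc(-c2ccc[c:7]3[n:2][n:8][n:1][n:6]23)c1`. The step drawn here, read from left to right, is an azide-tetrazole ring closure.

Consider the reactant end of the path. The molecule there is a six-membered pyridine ring with a substituent on each of the two carbons flanking the ring nitrogen N6. On one side stands a furan ring, joined through the carbon next to its oxygen. On the other side, C7 carries the azide group as an open chain of three nitrogens: N2 is bonded to C7, N8 is the central atom with a formal positive charge, and N1 is the terminal atom with a formal negative charge. N6 and N1 share no bond in this structure.

The right-hand side of the drawing differs in exactly this respect. N6 is now bonded to N1, so that C7, N2, N8, N1 and N6 make up a five-membered ring, which shares C7 and N6 with the six-membered ring. The formal charges of the chain no longer appear as drawn. No bond of the furan ring stands among those that change.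

One bond forms, N6-N1, and none is marked as breaking. Throughout, bond orders are Wiberg bond orders in the IAO basis. In those terms, two further bonds are involved: C7-N2 goes up in order and N8-N1 goes down.

Three matters stay open on the structures alone. Where along the path does the transition state lie? Does the path run through a single stage or through several? And how high is the barrier, with the product end standing where relative to the reactant end?

Energies enter the discussion from here on. Barriers are counted from the minimum at the reactant end of the path; unless something else is named they are given in electronic energy, in the gas phase, at B3LYP-D3(BJ)/def2-SVP.

The quantity to watch on the way up is the gap between N6 and N1, the two atoms that have no bond at the reactant end. At 26% of the stretch of the path in which the bonds change the electronic energy at B3LYP-D3(BJ)/def2-SVP in the gas phase is 18.4 kcal/mol above the minimum at the reactant end of the path, with N6-N1 at 2.20 Å (bond order 0.24).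

The next place to look at is the saddle point, and the question of its position. The transition state lies at 48% of the stretch of the path in which the bonds change, and judged by how far the bond changes have come, the transition state is early. The question of stages has its answer as well: the path runs in one stage.

One further point of the path deserves attention, with the same pair of atoms in view. At 49% of the stretch of the path in which the bonds change the electronic energy at B3LYP-D3(BJ)/def2-SVP in the gas phase is 20.1 kcal/mol above the minimum at the reactant end of the path, with N6-N1 at 1.97 Å (bond order 0.46). At 49% of that stretch the path is not yet at its end: the energy there lies 19.2 kcal/mol above the minimum at the product end of the path. The calculation gives a 0.9 kcal/mol reaction energy in electronic energy between the minima at the two ends of the path at B3LYP-D3(BJ)/def2-SVP in the gas phase.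

How high, then, is the barrier itself? The climb comes out as a 20.1 kcal/mol barrier in electronic energy above the minimum at the reactant end of the path at B3LYP-D3(BJ)/def2-SVP in the gas phase. Beside it stands a 19.9 kcal/mol barrier in electronic energy above the minimum at the reactant end of the path at ωB97M-V/def2-TZVP//B3LYP-D3(BJ)/def2-SVP in the gas phase. B3LYP-D3(BJ)/def2-SVP puts this step's reaction energy too high: on the same geometries ωB97M-V/def2-TZVP gives -3.7 kcal/mol. In electronic energy the step is therefore downhill, not uphill.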